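`[N-:5]=[N+:6]=[O:8].C1CC1[CH:1]=[CH2:7]`

The question: as the group on C1 of the alkene is varied across twelve members of this addition to `[N-:5]=[N+:6]=[O:8]`, which other computed quantity changes from member to member along with the barrier?

The ring of five atoms in which the bonds change runs O8, N6, N5, C7, C1, and the cyclopropyl member draws it thus: `[N-:5]=[N+:6]=[O:8].C1CC1[CH:1]=[CH2:7]>>C1CC1[C@@H:1]1[O:8][N:6]=[N:5][CH2:7]1`. Three of these atoms come from `[N-:5]=[N+:6]=[O:8]`, and the other two, C1 and C7, are the carbons of the double bond in `C1CC1[CH:1]=[CH2:7]`. Two bonds form, O8-C1 and N5-C7. C1-C7 drops to a single bond, and O8-N6 drops to a single bond. The drawn product, `C1CC1[C@H:1]1[CH2:7][N:5]=[N:6][O:8]1`, has a double bond between N5 and N6 and keeps the cyclopropyl group on C1. Every member closes this ring in the same sense: O8 ends on the carbon that bears the group, and N5 ends on the methylene end, C7.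

What differs sits on C1 alone, directly on one of the two carbons that take up a new bond and one bond away from C7. The atoms O8, N6, N5 and C7 are drawn alike in all twelve members. The members can be grouped by the atom that binds the group to C1. Three bind through oxygen: trimethylsiloxy, `[CH2:7]=[CH:1]O[Si](C)(C)C`, where that oxygen carries silicon; methoxycarbonyloxy, `[CH2:7]=[CH:1]OC(=O)OC`, where it carries a carbonyl carbon; and isopropoxy, `[CH2:7]=[CH:1]OC(C)C`. One binds through nitrogen, acetyl(methyl)amino, `[CH2:7]=[CH:1]N(C)C(C)=O`. One binds through boron, dimethoxyboryl, `[CH2:7]=[CH:1]B(OC)OC`, and that boron carries two oxygen atoms. The other seven bind through carbon. Cyclopropyl and cyclobutyl, `[CH2:7]=[CH:1]C1CCC1`, put a ring carbon on C1. Tert-butyl, `C=CC(C)(C)C`, puts a carbon with three methyl groups there. Allyl, isobutyl and methoxymethyl each put a methylene there, and tert-butoxycarbonyl, `C=CC(=O)OC(C)(C)C`, puts a carbonyl carbon there.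

The question now is how high each barrier stands. What follows is electronic energy at ωB97M-V/def2-TZVP on geometries from B3LYP-D3(BJ)/def2-SVP in the gas phase, with each barrier counted from the separated molecules, wherever nothing else is named. Across the series the calculation finds a range of 2.5 kcal/mol between the lowest and the highest value of the barrier in electronic energy above the separated molecules at ωB97M-V/def2-TZVP//B3LYP-D3(BJ)/def2-SVP in the gas phase in the series. For the two members with a small ring on C1, the barrier in electronic energy above the separated molecules at ωB97M-V/def2-TZVP//B3LYP-D3(BJ)/def2-SVP in the gas phase for the cyclopropyl member, 27.8 kcal/mol, and that for the cyclobutyl member, 27.0 kcal/mol, are about the same. Setting a member bound through oxygen beside the one bound through nitrogen, the barrier in electronic energy above the separated molecules at ωB97M-V/def2-TZVP//B3LYP-D3(BJ)/def2-SVP in the gas phase for the trimethylsiloxy member, 27.0 kcal/mol, and that for the acetyl(methyl)amino member, 27.2 kcal/mol, are about the same. For the member bound through boron and one bound through carbon, the barrier in electronic energy above the separated molecules at ωB97M-V/def2-TZVP//B3LYP-D3(BJ)/def2-SVP in the gas phase for the dimethoxyboryl member, 25.9 kcal/mol, is lower than that for the tert-butyl member, 27.3 kcal/mol. Next, an oxygen on C1 is set beside a methylene on C1, and the barrier in electronic energy above the separated molecules at ωB97M-V/def2-TZVP//B3LYP-D3(BJ)/def2-SVP in the gas phase for the isopropoxy member, 26.0 kcal/mol, is lower than that for the isobutyl member, 27.8 kcal/mol. For a second such pair, the barrier in electronic energy above the separated molecules at ωB97M-V/def2-TZVP//B3LYP-D3(BJ)/def2-SVP in the gas phase for the methoxycarbonyloxy member, 28.2 kcal/mol, and that for the allyl member, 28.0 kcal/mol, are about the same. The methoxymethyl chain comes out with a barrier for the methoxymethyl member of 28.4 kcal/mol in electronic energy above the separated molecules at ωB97M-V/def2-TZVP//B3LYP-D3(BJ)/def2-SVP in the gas phase. The computed value for the carbonyl carbon on C1 is a barrier for the tert-butoxycarbonyl member of 27.9 kcal/mol in electronic energy above the separated molecules at ωB97M-V/def2-TZVP//B3LYP-D3(BJ)/def2-SVP in the gas phase.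

The next question is how far each new bond has come at the transition state, and for this the charges are IAO charges and the bond orders are of Wiberg's kind, in the IAO basis, at B3LYP-D3(BJ)/def2-SVP. The varied group stands on one end of O8-C1, and the other new bond, N5-C7, lies at the far side of the ring. For the members with silicon and nitrogen in the group, at the transition state of the trimethylsiloxy member, O8-C1 is less advanced than N5-C7, and at the transition state of the acetyl(methyl)amino member, O8-C1 is less advanced than N5-C7. Two further members bound through oxygen come next: at the transition state of the methoxycarbonyloxy member, N5-C7 is further along than O8-C1, and N5-C7 is further along than O8-C1 at the transition state of the isopropoxy member.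

Now one length, the O8-C1 distance, taken group by group. The optimised structures of the three members bound through oxygen have O8-C1 at 2.22 Å at the transition state of the trimethylsiloxy member, O8-C1 at 2.12 Å at the transition state of the methoxycarbonyloxy member and O8-C1 at 2.23 Å at the transition state of the isopropoxy member. The members bound through nitrogen and boron have O8-C1 at 2.25 Å at the transition state of the acetyl(methyl)amino member and O8-C1 at 2.14 Å at the transition state of the dimethoxyboryl member. Among those bound through carbon stand O8-C1 at 2.15 Å at the transition state of the cyclopropyl member, O8-C1 at 2.12 Å at the transition state of the cyclobutyl member and O8-C1 at 2.14 Å at the transition state of the tert-butyl member. Two of the methylene-bound groups have O8-C1 at 2.11 Å at the transition state of the allyl member and O8-C1 at 2.11 Å at the transition state of the isobutyl member. The remaining two members have O8-C1 at 2.08 Å at the transition state of the methoxymethyl member and O8-C1 at 2.11 Å at the transition state of the tert-butoxycarbonyl member.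

Does the O8-C1 distance at the transition state go along with the barrier?

Among the twelve members, in thirteen of the fifteen pairs that differ in both, the lower barrier in electronic energy above the separated molecules at ωB97M-V/def2-TZVP//B3LYP-D3(BJ)/def2-SVP in the gas phase goes with the longer O8-C1 distance at the transition state, in the other two with the shorter; in nine further pairs the barrier differs though that distance does not.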